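Start with what the drawings fix, before trusting anything else. The amino member runs `C[C:8](C)=[CH:6][C:3](N)=[C:1](N)N>>C[C:8]1(C)[CH:6]=[C:3](N)[C:1]1(N)N`, and the methyl member starts from `C[C:8](C)=[CH:6][C:3](C)=[C:1](N)N` and ends at `C[C:3]1=[CH:6][C:8](C)(C)[C:1]1(N)N`. Both open chains carry two amino groups on C1 and two methyl groups on C8. Those two ends must join: C1-C8 forms. C1-C3 drops to a single bond, C3-C6 rises to a double bond, and C8-C6 drops to a single bond. The one group that differs stands on C3, an atom next to C1 that gains no new neighbour: an amino group in one member, a methyl group in the other.

What would a group on that carbon do to the closure? The forecaster reasoned that an amino group on C3 would gain little in the open chain. It argued that this group would face the two amino groups on C1 across one double bond, with repulsion between filled orbitals. The methyl group was thought to be nearly neutral in this respect. On the new C3-C6 double bond the amino group should meet nothing opposing it. The transition state should inherit part of that relief. The forecaster concluded that the amino member would have the lower barrier. It also judged what size the gap between the two barriers would have.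

Unless something else is named, an energy here is an electronic energy at ωB97M-V/def2-TZVP on geometries from B3LYP-D3(BJ)/def2-SVP in the gas phase, and a barrier is counted from the minimum at the reactant end of the path. On the direction of the comparison, the blind forecast that the amino member would have the lower barrier holds: the barrier in electronic energy above the minimum at the reactant end of the path at ωB97M-V/def2-TZVP//B3LYP-D3(BJ)/def2-SVP in the gas phase for the amino member, 44.6 kcal/mol, is lower than that for the methyl member, 46.4 kcal/mol. The blind forecast of 3.0 kcal/mol for the gap by which the amino member would lie below the other, both barriers taken in electronic energy above the minimum at the reactant end of the path at ωB97M-V/def2-TZVP//B3LYP-D3(BJ)/def2-SVP in the gas phase, came out 1.2 kcal/mol too large, which counts as a hit. Taken from one member to the other, the barrier in electronic energy above the minimum at the reactant end of the path at ωB97M-V/def2-TZVP//B3LYP-D3(BJ)/def2-SVP in the gas phase of the amino member lies 1.8 kcal/mol below that of the methyl member.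

What remains to be asked of the transition states themselves? Where along the path does each one stand? The transition state is central in both members. Charges come next, and one has to know what is meant by them: the bond orders are of Wiberg's kind, in the IAO basis and the charges are IAO charges, at B3LYP-D3(BJ)/def2-SVP. C1 stands next to the group that was changed and is one end of the new bond. What does it carry at the transition state? The charge on C1 at the transition state of the methyl member, 0.23 e, is more positive than that at the transition state of the amino member, 0.20 e. What about C8, at the other end of the new bond? The charge on C8 at the transition state of the methyl member, -0.03 e, and that at the transition state of the amino member, -0.01 e, are about the same.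

Where does each step end once the ring has closed? The reaction energy in electronic energy between the minima at the two ends of the path at ωB97M-V/def2-TZVP//B3LYP-D3(BJ)/def2-SVP in the gas phase for the methyl member, 11.5 kcal/mol, is higher than that for the amino member, 10.4 kcal/mol.

One doubt remains: how much of all this hangs on the method? The amino member has a 42.7 kcal/mol barrier in electronic energy above the minimum at the reactant end of the path at B3LYP-D3(BJ)/def2-SVP in the gas phase for the amino member. The methyl member has a 44.5 kcal/mol barrier in electronic energy above the minimum at the reactant end of the path at B3LYP-D3(BJ)/def2-SVP in the gas phase for the methyl member.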